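Which bonds have to be made and broken in `C[c:8]1[n:9][n:3][n:6](-c2ccccc2C=O)[n:7]1>>C[C:8]#[N+:7][N-:6]c1ccccc1C=O.[N:9]#[N:3]`, and what do two kinds of calculation say of its barrier?

Start with the ring bonds C8-N9 and N6-N3: these two break, while C8-N7 and N3-N9 gain bond order, and no bond forms between atoms that were apart. The step drawn here, read from left to right, is a loss of dinitrogen from a 2,5-disubstituted tetrazole to a nitrile imine.

Now look at the reactant, `C[c:8]1[n:9][n:3][n:6](-c2ccccc2C=O)[n:7]1`. It is a five-membered ring of one carbon and four nitrogens, joined in the order C8, N9, N3, N6, N7 and back to C8. C8 carries a methyl group. N6 carries a phenyl ring, and that ring has a formyl group on the carbon next to the one bonded to N6, which places the formyl group ortho to the ring nitrogen. Of the five ring atoms, C8 and N6 are the two that carry a group. N9 and N3 are neighbours lying between them on one side of the ring, and N7 lies between them on the other. Each bond that breaks joins one of the substituted atoms to the pair N9 and N3. The methyl group, the phenyl ring and the formyl group hold no bond that changes.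

Cutting C8-N9 and N6-N3 opens the ring and sets N9 and N3 free as dinitrogen, with a triple bond between them. What stays is an open chain of C8, N7 and N6. C8 now bears the methyl group and a triple bond to N7, N7 bears a formal positive charge, and N6 bears a formal negative charge and the aryl group, which leaves the chain with no net charge.

Both barriers are electronic energies in the gas phase, counted from the reactant at its lowest located minimum, on geometries from B3LYP-D3(BJ)/def2-SVP. This step's barrier reads 44.3 kcal/mol at M06-2X/def2-TZVP and 46.1 kcal/mol at ωB97M-V/def2-TZVP, a move by +1.8 kcal/mol. In its class, 171 steps computed alike, the same change comes to +1.3 kcal/mol in the median and to between +0.7 kcal/mol and +1.8 kcal/mol in eight of ten: this step lies at the upper edge of that span. For a next step of this class computed alike: add the class's median to the barrier at M06-2X/def2-TZVP and allow for 0.6 kcal/mol: in eight of ten or more of these steps the sum lay that near the barrier at ωB97M-V/def2-TZVP. For this step too the sum came within the allowance: 45.6 kcal/mol, 0.5 kcal/mol from its barrier at ωB97M-V/def2-TZVP; taken as it is, the barrier at M06-2X/def2-TZVP misses that at ωB97M-V/def2-TZVP by 1.8 kcal/mol; this step is itself among the 171 steps counted.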